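In `FC(F)(F)O[C:1](/[CH:2]=[CH:3]\[CH:5]=[CH:6]/[CH:4]=[CH2:7])=[CH2:9]>>FC(F)(F)O/[C:1]1=[CH:2]/[CH:3]=[CH:5]\[CH:6]=[CH:4]/[CH2:7][CH2:9]1`, the one substituent on the chain, a trifluoromethoxy group, sits on C1 through its oxygen, right next to the methylene end C9. The opposite methylene end, C7, is attached to C4, and C4 carries hydrogen alone. C7-C9 forms, joining the two chain ends. C2-C1, C5-C3 and C4-C6 rise to double bonds, while C1-C9, C3-C2, C6-C5 and C7-C4 drop to single bonds. The drawn product is a ring of eight carbons with the oxygen group still on one of them.

As drawn, from left to right, this step is an 8 pi electrocyclic ring closure of an octatetraene. The barrier is counted from the lowest conformer of the tetraene; the reactant end of the computed path is a coiled form of the chain that lies above that conformer, so a height counted from that end is smaller and is not the barrier of the reaction.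

Reactant, saddle point and product were optimised at B3LYP-D3(BJ)/def2-SVP in the gas phase, and each other level here is a single point on those geometries. How high is the barrier at each level? What reaction energy does each level give? And how far does each barrier stand from the one at the geometry's own level?

What follows is electronic energy at B3LYP-D3(BJ)/def2-SVP in the gas phase, with each barrier counted from the reactant at its lowest located minimum, wherever nothing else is named. Getting from the open chain to the saddle point takes a barrier of 10.7 kcal/mol at B3LYP-D3(BJ)/def2-SVP in the gas phase, in electronic energy, above the reactant at its lowest located minimum. Changing the basis set alone gives a barrier of 11.4 kcal/mol at B3LYP-D3(BJ)/def2-TZVP//B3LYP-D3(BJ)/def2-SVP in the gas phase, in electronic energy, above the reactant at its lowest located minimum. A second functional on the original basis set has a barrier of 10.1 kcal/mol at PBE0-D3(BJ)/def2-SVP//B3LYP-D3(BJ)/def2-SVP in the gas phase, in electronic energy, above the reactant at its lowest located minimum. That second functional on the new basis set comes out with a barrier of 10.7 kcal/mol at PBE0-D3(BJ)/def2-TZVP//B3LYP-D3(BJ)/def2-SVP in the gas phase, in electronic energy, above the reactant at its lowest located minimum. A third functional, back on the original basis set, gives a barrier of 12.2 kcal/mol at ωB97X-D/def2-SVP//B3LYP-D3(BJ)/def2-SVP in the gas phase, in electronic energy, above the reactant at its lowest located minimum. The final level, with a basis set of its own, has a barrier of 12.9 kcal/mol at M06-2X/6-311+G(d,p)//B3LYP-D3(BJ)/def2-SVP in the gas phase, in electronic energy, above the reactant at its lowest located minimum.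

Now the ring against the open chain. The step comes with a reaction energy of -14.1 kcal/mol at B3LYP-D3(BJ)/def2-SVP in the gas phase, in electronic energy, between the reactant and the product, each at its lowest located minimum. The basis-set change brings a reaction energy of -10.8 kcal/mol at B3LYP-D3(BJ)/def2-TZVP//B3LYP-D3(BJ)/def2-SVP in the gas phase, in electronic energy, between the reactant and the product, each at its lowest located minimum. For the second functional on the original basis set, the calculation has a reaction energy of -19.6 kcal/mol at PBE0-D3(BJ)/def2-SVP//B3LYP-D3(BJ)/def2-SVP in the gas phase, in electronic energy, between the reactant and the product, each at its lowest located minimum. On the new basis set, that functional gives a reaction energy of -16.8 kcal/mol at PBE0-D3(BJ)/def2-TZVP//B3LYP-D3(BJ)/def2-SVP in the gas phase, in electronic energy, between the reactant and the product, each at its lowest located minimum. The third functional has a reaction energy of -20.4 kcal/mol at ωB97X-D/def2-SVP//B3LYP-D3(BJ)/def2-SVP in the gas phase, in electronic energy, between the reactant and the product, each at its lowest located minimum. The final level closes the series with a reaction energy of -16.4 kcal/mol at M06-2X/6-311+G(d,p)//B3LYP-D3(BJ)/def2-SVP in the gas phase, in electronic energy, between the reactant and the product, each at its lowest located minimum.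

Back to the barrier, one level at a time. For the basis-set change, set against B3LYP-D3(BJ)/def2-SVP, B3LYP-D3(BJ)/def2-TZVP//B3LYP-D3(BJ)/def2-SVP moves the barrier, counted from the reactant at its lowest located minimum, by 0.7 kcal/mol: the two values count as about the same; both barriers are in electronic energy in the gas phase. For the second functional on the original basis set, set against B3LYP-D3(BJ)/def2-SVP, PBE0-D3(BJ)/def2-SVP//B3LYP-D3(BJ)/def2-SVP moves the barrier, counted from the reactant at its lowest located minimum, by 0.6 kcal/mol: the two values count as about the same; both barriers are in electronic energy in the gas phase. With that functional on the new basis set, set against B3LYP-D3(BJ)/def2-SVP, PBE0-D3(BJ)/def2-TZVP//B3LYP-D3(BJ)/def2-SVP moves the barrier, counted from the reactant at its lowest located minimum, by 0.0 kcal/mol: the two values count as about the same; both barriers are in electronic energy in the gas phase. For the third functional, set against B3LYP-D3(BJ)/def2-SVP, ωB97X-D/def2-SVP//B3LYP-D3(BJ)/def2-SVP raises the barrier, counted from the reactant at its lowest located minimum, by 1.5 kcal/mol; both barriers are in electronic energy in the gas phase. And for the final level, set against B3LYP-D3(BJ)/def2-SVP, M06-2X/6-311+G(d,p)//B3LYP-D3(BJ)/def2-SVP raises the barrier, counted from the reactant at its lowest located minimum, by 2.2 kcal/mol; both barriers are in electronic energy in the gas phase.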